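From `CC(=O)[N-:9]/[N+:7](C)=[N:1]/C.CO/[CH:2]=[CH:5]/C>>CO[C@H:2]1[N:1](C)[N:7](C)[N:9](C(C)=O)[C@@H:5]1C` the bonds to be made are N1-C2 and N9-C5, and N1-N7 and C2-C5 each drop to a single bond. The step drawn here, read from left to right, is a 1,3-dipolar cycloaddition of an azimine to an alkene. The azimine `C/[N:1]=[N+:7](\C)[N-:9]C(C)=O` is a chain of three nitrogen atoms. N1 carries a methyl group and is double-bonded to N7. N7 carries a second methyl group and the formal positive charge. N9, bonded to N7, carries an acetyl group and the formal negative charge. The alkene `C/[CH:5]=[CH:2]/OC` has a methoxy group on C2 and a methyl group on C5, with one hydrogen on each of these two carbons and the two groups drawn trans across the double bond. N1, the nitrogen end with the methyl group, meets C2, the carbon with the methoxy group. N9, the nitrogen end with the acetyl group, meets C5, the carbon with the methyl group. All three nitrogen atoms of the product `CO[C@@H:2]1[C@@H:5](C)[N:9](C(C)=O)[N:7](C)[N:1]1C` are neutral, and with C2 and C5 they make up a five-membered ring in which C2 and C5 are drawn as stereocentres. Every structure stays as optimised in the gas phase; a solvent model changes the energy alone; barriers are told in electronic energy, at B3LYP-D3(BJ)/def2-SVP; every barrier is taken from the separated molecules. The path computed for this step runs through the exo saddle point, though the endo one is lower in energy. Endo and exo go by the alkene's methyl group here, and not by its ether group. In a conductor-like polarizable continuum model of acetonitrile this step's barrier is 13.2 kcal/mol; in the SMD (solvation model based on density) continuum model of acetonitrile it is 12.7 kcal/mol, and the shift is -0.5 kcal/mol. Across the 224 steps counted in this class, the same change of model shifts the barrier by -0.7 kcal/mol in the median, and by -1.2 kcal/mol to -0.3 kcal/mol in eight of ten; this step, itself counted, lies within that span. Should a further step of the class come up, to get the barrier in the SMD model of acetonitrile, take 0.7 kcal/mol off the one in the conductor-like model of acetonitrile; the margin on that is 0.5 kcal/mol, the span's greatest distance from the median; the margin is as wide as the shift scatters in the class and says nothing of a model's accuracy; the margin of this class is larger than half of its median shift (0.5 kcal/mol against 0.7 kcal/mol): in eight of ten counted steps the barrier shifts the same way, by -1.2 kcal/mol at one end and -0.3 kcal/mol at the other. Carried out on this step, the rule gives 13.2 kcal/mol less 0.7 kcal/mol, that is 12.5 kcal/mol; computed in the SMD model of acetonitrile, the barrier is 12.7 kcal/mol, so that 0.2 kcal/mol lies between the two, inside the margin; with nothing taken off the gap would be 0.5 kcal/mol. On the same geometries the more reliable ωB97M-V/def2-TZVP puts this step's gas-phase barrier 7.5 kcal/mol higher than B3LYP-D3(BJ)/def2-SVP does.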